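`Cc1nc2ccccc2n1Cc1cc[c:6]([C:3]([N:1]2[CH2:2][C@H](N(C)C)C[CH2:5]2)=[O:4])cc1`

Next to the moving bond, C3 carries O4 and the benzene ring at C6, while N1 closes a five-membered ring through C2 and C5, with the dimethylamino group on the ring carbon bonded to C2. The molecule is `Cc1nc2ccccc2n1Cc1cc[c:6]([C:3]([N:1]2[CH2:2][C@H](N(C)C)C[CH2:5]2)=[O:4])cc1`, and its moving part is C3-N1. The step is a turn about the carbon-nitrogen bond of a tertiary amide. A methylene group at the far end of the benzene ring ties it to a nitrogen of the methylbenzimidazole. Both energies and geometries were produced by a neural network potential named OrbMol v2.

The forecaster began at the axis, reasoning that the nitrogen fed its lone pair into the carbonyl and that rotation broke this overlap, leaving the barrier mainly the cost of that lost donation. It held that a five-membered ring kept its nitrogen fairly flat and donated well, which made rotation slightly harder than in open dialkyl amides. Against that it set the benzene ring, which competed weakly for the carbonyl and crowded the starting form, with the strain partly relieved at the saddle. The gas phase, lacking a polar medium to stabilise the planar form, also pointed to a modest barrier. At the saddle it pictured a pyramidal nitrogen with its lone pair in the carbonyl plane, and a benzene ring overlapping better with the carbonyl. It judged the dimethylamino group remote, its small electron pull through the bonds leaving start and end almost equal, and the benzimidazole arm too far away to matter. It then committed to a figure for the barrier and to an axis stretched toward a single bond.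

The calculation follows C3-N1 from one form of the amide to the other. The side of O4 is held by C2 in the form it leaves and by C5 in the form it reaches. In the form it leaves the dihedral angle O4-C3-N1-C5 is about 160°, at the transition state 55°, in the form it reaches about -5°. The torsion angle O4-C3-N1-C2 runs from about 5° through -60° at the transition state to about -160°. At the transition state both groups on N1 lean toward O4, one on each face of the carbonyl plane. C3-N1 goes from 1.36 Å in the form it leaves to 1.44 Å in the transition state and to 1.36 Å in the form it reaches. The angle sum at N1 moves from 357° through about 325° in the transition state to 357°. C3-C6 goes from 1.50 Å through 1.49 Å at the saddle point to 1.50 Å, and C3-O4 runs from 1.22 Å through 1.21 Å at the saddle to 1.22 Å. The potential approximates ωB97M-V with def2-TZVPD. A turn about C6-C3 comes with the motion. Barriers start from the starting minimum, as gas-phase electronic energy, unless noted. The path crosses a saddle point 14.7 kcal/mol above the start in electronic energy and presents a barrier of 15.2 kcal/mol in free energy at 298 K, low modes treated after Grimme. The path was followed from one initial conformer. The end minus the start comes to 0.3 kcal/mol in electronic energy, and the two count as level. In free energy at 298 K the end lies at 0.7 kcal/mol against the start. Just one of the two ways over the top was calculated. On the barrier in electronic energy the forecaster offered 15.0 kcal/mol, which is 0.3 kcal/mol too high. The guess of 1.44 Å for the axis at the transition state met the computed value.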